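`O=[C:1]1[CH2:8][C@H:6](c2ccc(Br)cc2)[CH2:3]1`

The bonds to track are C8-C6 and C3-C1, opposite edges of the four-membered ring on the left of `O=[C:1]1[CH2:8][C@H:6](c2ccc(Br)cc2)[CH2:3]1>>O=[C:1]=[CH2:8].Brc1ccc([CH:6]=[CH2:3])cc1`. The step drawn here, read from left to right, is a [2+2] cycloreversion of a cyclobutanone to a ketene and an alkene. Left side, one molecule: `O=[C:1]1[CH2:8][CH:6](c2ccc(Br)cc2)[CH2:3]1`, a cyclobutanone with the ring running C1, C8, C6, C3. C1 is the carbonyl carbon and carries no hydrogen. C8 and C3 are methylene carbons. C6 is the ring carbon with a substituent: it holds a single hydrogen and a para-bromophenyl group. Right side, two molecules: `[CH2:8]=[C:1]=O`, the ketene, holding the oxygen, C1 and C8, and `[CH2:3]=[CH:6]c1ccc(Br)cc1`, the alkene, holding C6 and C3 along with that aryl group. On the way across, C8-C6 breaks and C3-C1 breaks, and the four-membered ring is gone. No bond forms between atoms that were unbonded on the left. What is new on the right sits in bonds already there: C8-C1 rises to a double bond, and C6-C3 rises to a double bond. C1 ends with two double bonds, one to the oxygen and one to C8. C8 is the methylene end of the ketene, C3 is the methylene end of the alkene, and C6 is its aryl-bearing end. A reaction energy here is the product side's energy less the reactant side's, taken between the separate, relaxed molecules of the two sides; a single level serves throughout, B3LYP-D3(BJ)/def2-SVP in the gas phase, for geometries and harmonic frequencies too; in this class one molecule becomes two. This step's reaction energy is 23.6 kcal/mol in electronic energy and 19.1 kcal/mol with zero-point energy: a correction of -4.5 kcal/mol. Zero-point energy is what vibrations hold even at absolute zero; one molecule ends as two, so some vibrations have turned into free motion, and the product side holds less zero-point energy. Across all classes, over 8,144 computed steps in which one molecule becomes two (none larger than 24 non-hydrogen atoms), around a median of -3.8 kcal/mol, four in five of the corrections lie from -5.0 kcal/mol to -2.4 kcal/mol; where no class is known, take 3.8 kcal/mol off the electronic reaction energy and keep a margin of 1.4 kcal/mol. Set apart as this class, 53 counted steps show a median correction of -4.6 kcal/mol, with -5.0 kcal/mol to -4.4 kcal/mol for four in five; this step lies inside that range. The finer rule puts the reaction energy with zero-point energy of a further step of the class at its electronic reaction energy less 4.6 kcal/mol, margin 0.4 kcal/mol, that range's farthest reach from its median; what the margin covers is the correction's spread, not the error of a reaction energy. Worked on this step, the rule by the count of molecules gives 19.8 kcal/mol; computed: 19.1 kcal/mol; 0.7 kcal/mol apart, inside the count's margin of 1.4 kcal/mol. Worked with the class's median, 23.6 kcal/mol less 4.6 kcal/mol comes to 19.0 kcal/mol, 0.1 kcal/mol from the computed 19.1 kcal/mol, inside the class's margin of 0.4 kcal/mol; on this step the class's rule is the closer of the two.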